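Both reactions transfer an oxygen atom from the same peroxy acid, `C[C:4](=[O:3])[O:10][OH:9]`, to a terminal double bond. In `C[C:2](C)=[CH2:7]` the carbon C2 carries two methyl groups, and in `C[C:2]([N+](=O)[O-])=[CH2:7]` a nitro group takes the place of one methyl group. The varied group thus sits directly on a reacting atom, C2, and one bond away from C7. As drawn, C7-O9 and C2-O9 form to close the three-membered ring, H9-O3 forms, and O9-H9 and O9-O10 break.

The forecaster reasoned that the alkene acts as the nucleophile toward the oxygen-oxygen bond. It reasoned that the two methyl groups on C2 would feed electron density into the double bond. The nitro group was expected to pull density out of the double bond, and this should leave the alkene a poorer nucleophile. The forecaster expected the methyl member to have the lower barrier, with a clear gap between the two.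

For what follows, the level is ωB97M-V/def2-TZVP//B3LYP-D3(BJ)/def2-SVP in the gas phase and the energies are given in electronic energy, unless something else is named; a barrier is counted from the separated molecules. On the order of the two barriers, the blind forecast that the methyl member would have the lower barrier holds: the barrier in electronic energy above the separated molecules at ωB97M-V/def2-TZVP//B3LYP-D3(BJ)/def2-SVP in the gas phase for the methyl member, 21.7 kcal/mol, is lower than that for the nitro member, 30.6 kcal/mol. In the calculation, the barrier in electronic energy above the separated molecules at ωB97M-V/def2-TZVP//B3LYP-D3(BJ)/def2-SVP in the gas phase of the nitro member lies 8.9 kcal/mol above that of the methyl member. The blind forecast of 6.0 kcal/mol for the gap by which the methyl member would lie below the other, both barriers taken in electronic energy above the separated molecules at ωB97M-V/def2-TZVP//B3LYP-D3(BJ)/def2-SVP in the gas phase, came out 2.9 kcal/mol too small.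

The transition states come next, and charges are IAO charges and bond orders are Wiberg bond orders in the IAO basis, at B3LYP-D3(BJ)/def2-SVP. The nitro group stands on C2. The bond to ask about at once is C2-O9, set against its partner C7-O9: C7-O9 is further along than C2-O9 at the transition state of the nitro member, and at the transition state of the nitro member, C2-O9 is less advanced than O9-O10. The proton transfer in that member is placed by two further facts: at the transition state of the nitro member, C2-O9 and H9-O3 are about equally far along, and O9-O10 is further along than O9-H9 at the transition state of the nitro member. For the methyl member the optimised structure tells that C2-O9 is further along than O9-H9 at the transition state of the methyl member, and O9-O10 is further along than H9-O3 at the transition state of the methyl member. As to position along the path, the transition state is early in both members. Several overall descriptors were also set side by side: the two members are about the same in the mean share of their change in bond order that the several forming and breaking bonds have made, the charge on H9 and the synchronicity, all at the transition state.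

The charges on the reacting atoms differ between the members. At the substituted carbon, the charge on C2 at the transition state of the methyl member, 0.15 e, is more positive than that at the transition state of the nitro member, 0.10 e. On the transferred oxygen, the charge on O9 at the transition state of the nitro member, -0.34 e, is more positive than that at the transition state of the methyl member, -0.37 e, and on the departing oxygen, the charge on O10 at the transition state of the methyl member, -0.35 e, is more negative than that at the transition state of the nitro member, -0.31 e. At the end of the step, the reaction energy in electronic energy between the separate, relaxed molecules of the two sides at ωB97M-V/def2-TZVP//B3LYP-D3(BJ)/def2-SVP in the gas phase for the nitro member, -49.4 kcal/mol, is higher than that for the methyl member, -51.0 kcal/mol. And the charge on the unsubstituted carbon C7?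

In this pair the lower barrier in electronic energy above the separated molecules at ωB97M-V/def2-TZVP//B3LYP-D3(BJ)/def2-SVP in the gas phase goes with the more negative charge on C7 at the transition state.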